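`C/[CH:6]=[N+:9](/C)[O-:1].C[C:8](C)=[CH:5]C(=O)C(F)(F)F`

The ring in which the bonds change has five atoms, O1, N9, C6, C5 and C8, and they come from the two molecules in `C/[CH:6]=[N+:9](/C)[O-:1].C[C:8](C)=[CH:5]C(=O)C(F)(F)F>>C[C@H:6]1[N:9](C)[O:1][C:8](C)(C)[C@@H:5]1C(=O)C(F)(F)F`.

The step drawn here, read from left to right, is a 1,3-dipolar cycloaddition of a nitrone to an alkene.

On the left, C6 is double-bonded to N9. N9 carries the positive charge and a methyl group, and it is bonded to O1, which carries the negative charge. On the right, C5 is double-bonded to C8. C8 bears two methyl groups, and C5 bears the trifluoroacetyl group. C6-C5 forms and O1-C8 forms in the same step, while C6-N9 and C5-C8 each drop to a single bond. The saddle point is endo, and the carbonyl group on C5 is s-cis.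

How high does that saddle point stand above the two molecules, and what number does it carry in each kind of energy?

Unless the sentence names something else, read every energy as electronic energy at ωB97M-V/def2-TZVP on geometries from B3LYP-D3(BJ)/def2-SVP in the gas phase and every barrier as measured from the separated molecules. On that footing, the calculation finds a barrier of 5.4 kcal/mol at ωB97M-V/def2-TZVP//B3LYP-D3(BJ)/def2-SVP in the gas phase, in electronic energy, above the separated molecules.

What happens once vibrations enter? Zero-point energy is the energy of vibration that a molecule keeps even in its lowest vibrational state. With this term, the step has a barrier of 7.4 kcal/mol at ωB97M-V/def2-TZVP//B3LYP-D3(BJ)/def2-SVP in the gas phase, in electronic energy with zero-point energy, above the separated molecules. At B3LYP-D3(BJ)/def2-SVP in the gas phase, electronic energy with zero-point energy in place of electronic energy raises the barrier, counted from the separated molecules, by 2.0 kcal/mol.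

Where does enthalpy place it? The computed value is a barrier of 6.4 kcal/mol at ωB97M-V/def2-TZVP//B3LYP-D3(BJ)/def2-SVP in the gas phase, in enthalpy, above the separated molecules.

And free energy? Here the step carries a barrier of 22.5 kcal/mol at ωB97M-V/def2-TZVP//B3LYP-D3(BJ)/def2-SVP in the gas phase, in free energy (harmonic, 1 atm), above the separated molecules. At B3LYP-D3(BJ)/def2-SVP in the gas phase, free energy (harmonic, 1 atm) in place of electronic energy raises the barrier, counted from the separated molecules, by 17.1 kcal/mol.

What does the treatment of the low modes do to that figure? The saddle point now stands at a barrier of 22.3 kcal/mol at ωB97M-V/def2-TZVP//B3LYP-D3(BJ)/def2-SVP in the gas phase, in free energy (low modes after Grimme, 1 atm), above the separated molecules.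

The standard state is the remaining question. The harmonic treatment gives a barrier of 20.6 kcal/mol at ωB97M-V/def2-TZVP//B3LYP-D3(BJ)/def2-SVP in the gas phase, in free energy (harmonic, 1 M), above the separated molecules. The treatment after Grimme gives a barrier of 20.4 kcal/mol at ωB97M-V/def2-TZVP//B3LYP-D3(BJ)/def2-SVP in the gas phase, in free energy (low modes after Grimme, 1 M), above the separated molecules.

Where does the step lead?

The step has a -18.6 kcal/mol reaction energy at ωB97M-V/def2-TZVP//B3LYP-D3(BJ)/def2-SVP in the gas phase, in electronic energy, between the minima at the two ends of the path.

The path has a -10.8 kcal/mol reaction energy at B3LYP-D3(BJ)/def2-SVP in the gas phase, in electronic energy, between the minima at the two ends of the path.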